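Question: which bonds have to be made and broken in the step `C[N+:6](C)([O-:7])[CH2:5][CH2:2]C1CC1>>C[N:6](C)[OH:7].C1CC1[CH:2]=[CH2:5]`, and what molecules stand on its two sides?

As drawn, from left to right, this step is a Cope elimination.

The bond H2-O7 forms, H2-C2 and C5-N6 break, and C2-C5 rises to a double bond. The left side holds a single molecule, a tertiary amine oxide. Its nitrogen N6 carries a formal positive charge and its oxygen O7 a formal negative charge, and N6 also bears two methyl groups and the two-carbon chain through C5. That chain consists of C5, a methylene carbon joined to N6, and C2, a second methylene carbon that holds H2 and a cyclopropyl group. The right side holds two neutral molecules. One is dimethylhydroxylamine, in which O7 bears the former H2 and neither N6 nor O7 carries a formal charge. The other is vinylcyclopropane, with its cyclopropyl group on C2 and C5 as the terminal methylene carbon of the alkene.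

In this class one molecule becomes two; both reaction energies are differences between the separate, relaxed molecules of the two sides, product side less reactant side; the level is B3LYP-D3(BJ)/def2-SVP in the gas phase, for geometries and harmonic frequencies too.

A correction of -4.0 kcal/mol leads from this step's reaction energy of 5.3 kcal/mol in electronic energy to 1.3 kcal/mol with zero-point energy.

The correction is a change in zero-point energy, the energy that every vibration keeps even at absolute zero: one molecule ends as two, so some vibrations have turned into free motion, and the product side holds less zero-point energy.

For the 8,144 computed steps of whatever class in which one molecule becomes two, the largest with 24 non-hydrogen atoms, the median correction is -3.8 kcal/mol, four in five from -5.0 kcal/mol to -2.4 kcal/mol; for a step whose class is not counted, that gives: electronic reaction energy less 3.8 kcal/mol, margin 1.4 kcal/mol.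

In this class by itself 66 steps are counted: a median correction of -4.0 kcal/mol, with four in five from -4.3 kcal/mol to -3.6 kcal/mol; this step's own correction lies inside that range.

To estimate the reaction energy with zero-point energy of a further step of this class, take 4.0 kcal/mol off its electronic reaction energy and allow 0.4 kcal/mol, as far as that range reaches from the median; neither margin says how accurate a reaction energy is at this level: each measures the spread of the correction.

For this step the coarser estimate is 1.5 kcal/mol, the computed value 1.3 kcal/mol: 0.2 kcal/mol away, inside the coarser rule's margin of 1.4 kcal/mol.

The class's rule on this step: 5.3 kcal/mol less 4.0 kcal/mol gives 1.3 kcal/mol, which is the computed value to the tenth; the nearer estimate is the class's.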